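Let us start from the drawing on the board, `CC(=O)[CH:6]=[N+:7]=[N-:4].C[C:1](C)=[CH:3]C(=O)C(F)(F)F>>CC(=O)[C@H:6]1[N:7]=[N:4][C@H:3](C(=O)C(F)(F)F)[C:1]1(C)C`. On the left stand two partners. In `CC(=O)[CH:6]=[N+:7]=[N-:4]` the carbon C6 carries an acetyl group and one hydrogen, and it is joined to N7, which bears the formal positive charge; N4, at the terminus, bears the formal negative charge. In `C[C:1](C)=[CH:3]C(=O)C(F)(F)F` the double bond lies between C1 and C3. C1 carries two methyl groups, and C3 carries one hydrogen and a carbonyl group with a trifluoromethyl group on it.

The step drawn here, read from left to right, is a 1,3-dipolar cycloaddition of a diazo compound to an alkene.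

On the right stands `CC(=O)[C@H:6]1[N:7]=[N:4][C@H:3](C(=O)C(F)(F)F)[C:1]1(C)C`. We trace its ring around: C6, N7, N4, C3, C1 and back to C6, five atoms in all. Two bonds form, C6-C1 and N4-C3. C1-C3 drops to a single bond, and C6-N7 drops to a single bond. The acetyl group stays on C6, the carbonyl group with its trifluoromethyl group stays on C3, and the two methyl groups stay on C1, which now has C6 and C3 as its ring neighbours. N7 and N4 stand in the ring joined by a double bond, and the formal charges are gone.

We note our conventions beside the drawing. Unless the sentence names something else, read every energy as electronic energy at B3LYP-D3(BJ)/def2-SVP in the gas phase and every barrier as measured from the complex of the two partners. Likewise, by bond order is meant the Wiberg bond order in the IAO basis.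

The path has a single stage. We walk along it from the reactant end, and the two pairs of atoms to watch are C6 with C1 and N4 with C3. Take them at a point on the climb: once 25% of the stretch of the path in which the bonds change lies behind, the electronic energy at B3LYP-D3(BJ)/def2-SVP in the gas phase has come to 22.7 kcal/mol above the complex of the two partners; C6-C1 measures 2.25 Å (bond order 0.26), N4-C3 measures 2.48 Å (0.13).

Where does the transition state lie? The transition state is reached at 38% of the stretch of the path in which the bonds change.

How high does that saddle point stand? The calculation arrives at a barrier that comes to 25.0 kcal/mol above the complex of the two partners, in electronic energy at B3LYP-D3(BJ)/def2-SVP in the gas phase. Beside it the calculation places a barrier that comes to 25.0 kcal/mol above the complex of the two partners, in electronic energy at ωB97M-V/def2-TZVP//B3LYP-D3(BJ)/def2-SVP in the gas phase.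

How far have the two forming bonds come at the transition state? At the transition state the two forming bonds stand, on average, at 38% of their change in bond order; under 40% counts as early and over 60% as late, so it is early; the per cent of the stretch measures something else, the place on the way.

Back to C6-C1 and N4-C3 once more: once 98% of the stretch of the path in which the bonds change lies behind, the electronic energy at B3LYP-D3(BJ)/def2-SVP in the gas phase has come to 1.4 kcal/mol above the complex of the two partners; C6-C1 measures 1.58 Å (bond order 0.92), N4-C3 measures 1.63 Å (0.86). From the point at 98% of that stretch the energy has 6.1 kcal/mol yet to fall to the minimum at the product end of the path. The calculation gives a reaction energy that comes to -4.7 kcal/mol between the minima at the two ends of the path, in electronic energy at B3LYP-D3(BJ)/def2-SVP in the gas phase. This step's reaction energy is better taken from ωB97M-V/def2-TZVP, which on the same geometries gives -15.4 kcal/mol.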